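Student: Take `O=[C:6]1[CH2:9][C@:5](C2OCCO2)(C(F)(F)F)[O:2]1>>O=[C:6]=[CH2:9].FC(F)(F)[C:5](C1OCCO1)=[O:2]`: which bonds change, and how far apart do the two reaction energies of this step stand?

Tutor: C9-C5 and O2-C6 are the two bonds that break. The step drawn here, read from left to right, is a [2+2] cycloreversion of a beta-lactone to a ketene and a carbonyl compound.

On the left stands one molecule, the beta-lactone `O=[C:6]1[CH2:9][C@:5](C2OCCO2)(C(F)(F)F)[O:2]1`, whose four-membered ring holds O2, C6, C9 and C5. On the right stand two molecules. The ketene `[CH2:9]=[C:6]=O` is built from the C9 and C6 part of that ring, and the carbonyl compound `[O:2]=[C:5](C1OCCO1)C(F)(F)F`, a ketone, from the C5 and O2 part.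

The right side holds no pair of atoms that was unconnected on the left. What is new there is a second bond within two pairs already joined: C9-C6 rises to a double bond, and C5-O2 rises to a double bond.

At the reacting atoms, C9 is a methylene carbon with two hydrogens, and it becomes the methylene end of the ketene. C6 is the lactone's carbonyl carbon, and its oxygen becomes the ketene's oxygen. C5 bears the trifluoromethyl group and a dioxolane ring, attached through the ring carbon between its two oxygens. C5 is drawn as a stereocentre in the lactone, and in the ketone, as a carbonyl carbon, it is a stereocentre no longer.

In this class one molecule becomes two; the geometries, the harmonic frequencies and the energies all come from one level, B3LYP-D3(BJ)/def2-SVP in the gas phase; both reaction energies are taken between the separate, relaxed molecules of the two sides, the reactant side's energy being taken off the product side's; each species counts as an ideal gas at 1 atm, 298.15 K. This step's reaction energy: 39.8 kcal/mol in electronic energy, 21.4 kcal/mol in free energy; the correction is -18.4 kcal/mol. The entropy term alone comes to -14.8 kcal/mol: two molecules move and turn freely where one did, and what was vibration is now free motion; the rest of the correction, -3.6 kcal/mol, is zero-point energy and thermal enthalpy. Over all 8,144 computed steps in which one molecule becomes two, whatever their class, none larger than 24 non-hydrogen atoms, the corrections have their median at -15.1 kcal/mol; -17.1 kcal/mol to -13.3 kcal/mol holds four in five; for a similar step of a class not counted here: take 15.1 kcal/mol off its electronic reaction energy; margin 2.0 kcal/mol. That margin comes from the steps counted, most of which lose a small molecule, and does not hold for every class: many steps that split a molecule take off about 18 kcal/mol. Set apart as this class, 167 counted steps show a median correction of -17.5 kcal/mol, with -18.4 kcal/mol to -16.9 kcal/mol for four in five; the step told here stands at the lower end of that range. The class's rule gives a further step's reaction energy in free energy as its electronic reaction energy less 17.5 kcal/mol, give or take 0.9 kcal/mol (how far that range reaches from its median); the margins told here describe the correction's spread, not the reaction energy's accuracy. Here the rule by the count of molecules yields 24.7 kcal/mol and the calculation 21.4 kcal/mol: a gap of 3.3 kcal/mol, outside that rule's margin of 2.0 kcal/mol. The class's rule yields 39.8 kcal/mol less 17.5 kcal/mol, that is 22.3 kcal/mol, and leaves 0.9 kcal/mol to the computed 21.4 kcal/mol: inside the class's margin of 0.9 kcal/mol; the nearer estimate is the class's.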